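`C=[CH:2][N:9](C)[C:3](=C)[OH:8]`

Three groups sit on N9 in `C=[CH:2][N:9](C)[C:3](=C)[OH:8]`: a methyl group, a vinyl group attached through C2, and a carbon, C3, that carries a hydroxyl group and a double bond to a methylene end. The molecule is an open chain, an enol whose carbon C3 bears the nitrogen N9 as well as the hydroxyl oxygen O8, and it carries no formal charge. The step as drawn is `C=[CH:2][N:9](C)[C:3](=C)[OH:8]>>C=[C:3]=[N:9]C.C=[CH:2][OH:8]`. A class means here the same pattern of bonds that form, break or change their order, between the same elements; its members are steps of two public data sets, computed anew.

The reacting atoms are four: C2, N9, C3 and O8. C2 bears one hydrogen and its double bond to a methylene end, and its one further bond runs to N9. C3 has no hydrogen; its three neighbours are N9, O8 and the methylene carbon. N9 has no hydrogen either, and the methyl group stays on it through the step. O8 keeps its hydrogen, and no hydrogen changes its atom anywhere in the step. The two carbon-carbon double bonds of the reactant are drawn unchanged in the products, one in each. One molecule gives two here. Two bonds break, N9-C2 and C3-O8, and one bond forms, C2-O8. N9-C3 rises to a double bond. At the saddle point C2, N9, C3 and O8 form a ring of four atoms. New in the products are the ketenimine `C=[C:3]=[N:9]C`, in which C3 now bears two double bonds, one of them to N9, and vinyl alcohol `C=[CH:2][OH:8]`, in which the vinyl group stands on O8.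

Counted from the minimum at the reactant end of the path: electronic energies, gas phase, geometries from B3LYP-D3(BJ)/def2-SVP throughout. This step's barrier reads 92.3 kcal/mol at B3LYP/def2-SVP and 92.8 kcal/mol at B3LYP-D3(BJ)/def2-SVP, a move by +0.5 kcal/mol. The class's own record, 143 steps computed alike: a median move of -0.3 kcal/mol, eight of ten from -1.0 kcal/mol to +0.3 kcal/mol: this step lies over the upper end of that span. Between B3LYP/def2-SVP and B3LYP-D3(BJ)/def2-SVP the class's median move is small, -0.3 kcal/mol: on a next step of this class computed alike it is the allowance that counts: 0.7 kcal/mol around the barrier at B3LYP/def2-SVP with the median added, as in eight of ten or more of these steps. For this step the sum is 92.0 kcal/mol and the barrier at B3LYP-D3(BJ)/def2-SVP 92.8 kcal/mol: 0.8 kcal/mol apart, outside the allowance; with nothing added the two barriers lie 0.5 kcal/mol apart; this step is one of the 143 steps counted.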